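In `c1ccc([C:2]#[N+:6][CH2-:3])cc1.C[C@H](Cl)[CH:8]=[O:7]>>C[C@H](Cl)[C@H:8]1[C:2](c2ccccc2)=[N:6][CH2:3][O:7]1`, two bonds have to form, C2-C8 and C3-O7. Nothing on the drawing comes apart entirely: C8-O7 drops to a single bond, C2-N6 drops from a triple to a double bond, and C2, N6 and C3 all end up in the product ring, joined there to C8 and O7. The ring of the product has five members. The formal charges drawn on N6 and C3 are gone in the product.

As drawn, from left to right, this step is a 1,3-dipolar cycloaddition of a nitrile ylide to a carbonyl group.

Partner A is `[CH2-:3][N+:6]#[C:2]c1ccccc1`, which bears C2, C3 and N6, and partner B is `C[C@H](Cl)[CH:8]=[O:7]`, which bears O7 and C8.

Which groups stand on the reacting atoms? C2 carries a phenyl ring, and C3 is a methylene end with the negative formal charge. C8 carries one hydrogen and the carbon that bears chlorine and a methyl group. Each new bond joins one end of partner A to one end of partner B, with C2 going to C8 and C3 going to O7. This leaves several things open. Do the two new bonds grow at one pace? Which partner hands electrons to the other? How high is the barrier, and where does the step end?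

Start at the saddle point, where the new contacts can be measured. The optimised structure has 2.10 Å for C2-C8 and 2.45 Å for C3-O7 at the transition state. Once the ring has closed, the same two contacts stand at a C2-C8 distance of 1.53 Å at the product end of the path and a C3-O7 distance of 1.43 Å.

Lengths alone leave the progress of each bond open, so bond orders come next. By bond order is meant the Wiberg bond order in the IAO basis, by charge the IAO charge, at B3LYP-D3(BJ)/def2-SVP. Which of the two new bonds has come further? C2-C8 is further along than C3-O7 at the transition state, because the bond order of C3-O7 at the transition state, 0.16, is smaller than that of C2-C8, 0.40. C2-C8 has covered 36% of the way to its product bond order at the transition state, while C3-O7 has covered 15% of the way to its product bond order.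

Where on the path does this point lie? On average the two forming bonds stand at 25% of their change in bond order, and the saddle point is early. The bonds present in the reactants carry a C8-O7 bond order of 1.58 at the transition state and a C3-N6 bond order of 1.61. The saddle point has a single imaginary frequency of 204i cm-1, and of the stretching of the two forming bonds in the imaginary mode, C3-O7 makes up 62%.

Which partner gives electrons? Partner A has given up 0.30 e of charge at the transition state, and partner B has taken up 0.30 e of charge at the transition state. Among the frontier orbitals of the separate partners, the gap from the HOMO of partner A to the LUMO of partner B at B3LYP-D3(BJ)/def2-SVP, 4.0 eV, is smaller than the gap from the HOMO of partner B to the LUMO of partner A at B3LYP-D3(BJ)/def2-SVP, 5.9 eV.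

Energies come next. Unless something else is named, an energy here is a free energy (low modes after Grimme, 1 M) at ωB97M-V/def2-TZVP on geometries from B3LYP-D3(BJ)/def2-SVP in the gas phase and a barrier is counted from the complex of the two partners. What does it cost, in electronic energy, to bend each partner into its shape at the saddle point? The electronic distortion energy of partner A at B3LYP-D3(BJ)/def2-SVP in the gas phase, 9.2 kcal/mol, and that of partner B, 10.0 kcal/mol, are about the same. Set against this cost, the calculation finds an electronic interaction energy of -24.8 kcal/mol between the two distorted partners at the transition state at B3LYP-D3(BJ)/def2-SVP in the gas phase.

How high is the climb, then? The calculation gives a 5.1 kcal/mol barrier above the complex of the two partners, in free energy (low modes after Grimme, 1 M) at ωB97M-V/def2-TZVP//B3LYP-D3(BJ)/def2-SVP in the gas phase. And where does the step end? In the computed path, the step comes out with a reaction energy of -49.3 kcal/mol between the minima at the two ends of the path, in free energy (low modes after Grimme, 1 M) at ωB97M-V/def2-TZVP//B3LYP-D3(BJ)/def2-SVP in the gas phase.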